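Question: for the rearrangement `[H]/N=[C:5](N)\[C:8]([OH:7])=[CH:3]/O>>[H]/N=[C:5](/N)[CH:3](O)/[C-:8]=[O+:7]\[H]`, which bonds change, and how high is the barrier when the level of theory is varied on the optimised structures?

Answer: C5-C3 forms and C8-C5 breaks. In the reactant `[H]/N=[C:5](N)\[C:8]([OH:7])=[CH:3]/O` the amidine carbon C5, which bears the imine nitrogen and the amino group, is attached to C8. C8 carries the hydroxyl oxygen O7 and is drawn with a double bond to C3, the carbon that holds a hydrogen and the other hydroxyl group. In the product `[H]/N=[C:5](/N)[CH:3](O)/[C-:8]=[O+:7]\[H]` the amidine carbon is attached to C3. The whole amidine group has therefore moved from one carbon to its neighbour. C3 is now drawn with four single bonds, while C8 is left with two partners only, C3 and O7. The drawing gives C8 a formal negative charge and O7 a formal positive charge, with a double bond between them. C8-C3 drops to a single bond, and C8-O7 rises to a double bond.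

The three reacting carbon atoms are C5, C8 and C3. At the saddle point they form a ring of three atoms, the migrating carbon standing between the atom it leaves and the atom it joins. No hydrogen changes its place in this step, and the atoms outside the ring keep their partners.

How high is the saddle point above the reactant, and how high does the charge-separated product lie? A convention comes before any number: energies are given in electronic energy at B3LYP-D3(BJ)/def2-SVP in the gas phase, unless something else is named, and a barrier is counted from the minimum at the reactant end of the path. The geometries were optimised at B3LYP-D3(BJ)/def2-SVP, and the calculation gives a barrier of 68.1 kcal/mol in electronic energy above the minimum at the reactant end of the path at B3LYP-D3(BJ)/def2-SVP in the gas phase. For the product it gives a reaction energy of 52.4 kcal/mol in electronic energy between the minima at the two ends of the path at B3LYP-D3(BJ)/def2-SVP in the gas phase.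

How much do these numbers move when the level changes? Every other level is a single point on the optimised structures. The same functional and basis set come next. The calculation gives a barrier of 68.5 kcal/mol in electronic energy above the minimum at the reactant end of the path at B3LYP/def2-SVP//B3LYP-D3(BJ)/def2-SVP in the gas phase. As for the shift, going from B3LYP-D3(BJ)/def2-SVP to B3LYP/def2-SVP//B3LYP-D3(BJ)/def2-SVP, in electronic energy in the gas phase, moves the barrier, counted from the minimum at the reactant end of the path, by 0.4 kcal/mol, which counts as about the same. The product end comes out with a reaction energy of 52.9 kcal/mol in electronic energy between the minima at the two ends of the path at B3LYP/def2-SVP//B3LYP-D3(BJ)/def2-SVP in the gas phase.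

Next come another functional and another basis set. The calculation gives a barrier of 66.9 kcal/mol in electronic energy above the minimum at the reactant end of the path at M06-2X/def2-TZVP//B3LYP-D3(BJ)/def2-SVP in the gas phase. Against the level of the geometry, going from B3LYP-D3(BJ)/def2-SVP to M06-2X/def2-TZVP//B3LYP-D3(BJ)/def2-SVP, in electronic energy in the gas phase, lowers the barrier, counted from the minimum at the reactant end of the path, by 1.2 kcal/mol. The product end has a reaction energy of 50.6 kcal/mol in electronic energy between the minima at the two ends of the path at M06-2X/def2-TZVP//B3LYP-D3(BJ)/def2-SVP in the gas phase.

The third functional gives a barrier of 65.9 kcal/mol in electronic energy above the minimum at the reactant end of the path at ωB97M-V/def2-TZVP//B3LYP-D3(BJ)/def2-SVP in the gas phase, and for the product a reaction energy of 48.1 kcal/mol in electronic energy between the minima at the two ends of the path at ωB97M-V/def2-TZVP//B3LYP-D3(BJ)/def2-SVP in the gas phase. As for the shift, going from B3LYP-D3(BJ)/def2-SVP to ωB97M-V/def2-TZVP//B3LYP-D3(BJ)/def2-SVP, in electronic energy in the gas phase, lowers the barrier, counted from the minimum at the reactant end of the path, by 2.2 kcal/mol.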